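What does one see first in `C[NH:9][CH:2](C)[CH:6](C)[C:1](N)=[CH2:3]`? The forecaster thought at once of a hydrogen handed round a ring. H9 sits on N9, N9 is bonded to C2, C2 to C6, C6 to C1, and C1 carries the terminal methylene C3. If H9 goes over to C3 and the bond C2-C6 breaks, the molecule falls into `C/[CH:6]=[C:1](/N)[CH3:3]` and `C/[N:9]=[CH:2]\C`.

How high should the barrier be? The forecaster reasoned that the amino group on C1 would make C3 ready to take up a proton-like hydrogen. It reasoned that N9 would give up H9 readily, since its lone pair could go straight into the new pi bond to C2. The methyl groups on C2 and C6 were expected to support the unsaturated centres as they develop. All this should pull the barrier below that of an all-carbon analogue. The forecaster argued that a carbon-carbon sigma bond would nonetheless have to be given up in a neutral closed-shell molecule, and that the barrier would stay on that scale, trimmed for the help from nitrogen.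

Where on the path should the saddle point lie? The forecaster assumed that trading sigma bonds for pi bonds would cost energy. It reasoned that such a step would put the transition state on the product side. C2-C6 was therefore expected to be stretched past the midpoint of its separation, and N9-H9 was expected to be clearly lengthened.

What has to be known before any of this can be weighed? The geometry comes before everything else. The reacting atoms form a ring of six atoms at the saddle point. The starting structure has N9-H9 at 1.02 Å at the reactant end of the path, and the saddle point has N9-H9 at 1.32 Å at the transition state. On that distance, the forecast of 1.30 Å for N9-H9 was 0.02 Å too short, which counts as a hit. How long is the carbon-carbon bond that has to go? The optimised structures show C2-C6 at 1.57 Å at the reactant end of the path and then C2-C6 at 2.20 Å at the transition state. The forecast of 2.18 Å for C2-C6 was 0.02 Å too short, which counts as a hit. The bond to the methylene carbon completes the ring, with C3-H9 at 1.39 Å on the way to C3-H9 at 1.10 Å at the product end of the path.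

Lengths alone do not say how much bonding is left, and a convention is needed here: charges are IAO charges and bond orders are Wiberg bond orders in the IAO basis, at B3LYP-D3(BJ)/def2-SVP. In these terms the saddle point carries an N9-H9 bond order of 0.44 at the transition state and a C3-H9 bond order of 0.45. For the hydrogen in flight, N9-H9 and C3-H9 are about equally far along at the transition state. The carbon-carbon bond keeps a C2-C6 bond order of 0.39 at the transition state. What of the bonds that only change their order? The calculation finds a C2-N9 bond order of 1.45, a C1-C6 bond order of 1.35 and a C3-C1 bond order of 1.26. How far has the whole set come? Over the ring, the three forming and breaking bonds have made 52% of their change in bond order on average, with a synchronicity of 0.94 at the transition state. As to where the saddle point lies, the blind forecast that the transition state would be late does not hold: this is a central transition state.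

Now the energy, and its terms must be fixed beforehand: unless something else is named, an energy here is an electronic energy at ωB97M-V/def2-TZVP on geometries from B3LYP-D3(BJ)/def2-SVP in the gas phase, and a barrier is counted from the minimum at the reactant end of the path. How much does the answer depend on the method? The geometry level itself yields a barrier of 38.2 kcal/mol in electronic energy above the minimum at the reactant end of the path at B3LYP-D3(BJ)/def2-SVP in the gas phase. A single point on the same structures returns a barrier of 45.0 kcal/mol in electronic energy above the minimum at the reactant end of the path at M06-2X/def2-TZVP//B3LYP-D3(BJ)/def2-SVP in the gas phase. The figure to be judged is a barrier of 46.4 kcal/mol in electronic energy above the minimum at the reactant end of the path at ωB97M-V/def2-TZVP//B3LYP-D3(BJ)/def2-SVP in the gas phase. Against this figure, the blind forecast of 37.0 kcal/mol for the barrier in electronic energy above the minimum at the reactant end of the path at ωB97M-V/def2-TZVP//B3LYP-D3(BJ)/def2-SVP in the gas phase was 9.4 kcal/mol too low.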